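Let us put the step on the board and read it slowly: `C[c:3]1[cH:6][cH:5]c(=O)o[cH:1]1.c1ccc([C:9]#[CH:2])nc1>>C[C:3]1=[CH:6][C@H:5]2C(=O)O[C@@H:1]1[CH:2]=[C:9]2c1ccccn1`. Two bonds have to be made, C5-C9 and C1-C2, and the drawing shows no bond breaking outright. The other changes are shifts of bond order. C5-C6 drops to a single bond, C3-C1 drops to a single bond, and C6-C3 rises to a double bond. C9-C2 goes from triple to double.

Now let us see who meets whom. In the pyrone ring, C5 is bonded to the carbonyl carbon and C1 to the ring oxygen. The methyl group stands on C3. On the alkyne, C9 carries the pyridine ring and C2 carries a hydrogen. The substituted alkyne carbon therefore meets the carbon beside the carbonyl, and the terminal one meets the carbon beside the ring oxygen. The carbonyl carbon and the ring oxygen stay in place and link C5 to C1 in the product.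

As drawn, from left to right, this step is a Diels-Alder reaction of a 2-pyrone with an alkyne.

How high is the saddle point between these two ends? From which zero do we count it? And what happens to the number when we keep the structures and change the level of theory?

We need a convention before we write anything down: the level is ωB97M-V/def2-TZVP//B3LYP-D3(BJ)/def2-SVP in the gas phase and the energies are given in electronic energy, unless something else is named; a barrier is counted from the separated molecules. On that footing, the calculation finds a barrier of 20.9 kcal/mol in electronic energy above the separated molecules at ωB97M-V/def2-TZVP//B3LYP-D3(BJ)/def2-SVP in the gas phase.

But the separated molecules are one possible start. The two partners also form a complex, a minimum of its own, and we can count from there. From that minimum the climb comes out as a barrier of 29.4 kcal/mol in electronic energy above the complex of the two partners at ωB97M-V/def2-TZVP//B3LYP-D3(BJ)/def2-SVP in the gas phase.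

How far apart do the two zeros lie on the surface where the geometries were optimised? Counted from the complex of the two partners the barrier in electronic energy at B3LYP-D3(BJ)/def2-SVP in the gas phase is 10.7 kcal/mol higher than counted from the separated molecules. One caution: in a basis of this size each partner borrows the other's basis functions once the two are close, which lowers the complex and the transition state by a few kcal/mol against the separated molecules (basis-set superposition).

Let us now go back to the separated molecules as our zero and turn to the second question, the method. Side by side, keeping the structures of the saddle point and of the minima on both sides as B3LYP-D3(BJ)/def2-SVP gave them, the barrier in electronic energy above the separated molecules in the gas phase is 15.3 kcal/mol at B3LYP-D3(BJ)/def2-SVP, 18.3 kcal/mol at M06-2X/6-31G(d), 15.1 kcal/mol at PBE0-D3(BJ)/def2-TZVP and 20.9 kcal/mol at ωB97M-V/def2-TZVP.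

We can also take the geometry's own level as the reference and write each shift on the board. Set against B3LYP-D3(BJ)/def2-SVP, M06-2X/6-31G(d)//B3LYP-D3(BJ)/def2-SVP raises the barrier, counted from the separated molecules, by 3.0 kcal/mol, both in electronic energy in the gas phase. In the same way, set against B3LYP-D3(BJ)/def2-SVP, PBE0-D3(BJ)/def2-TZVP//B3LYP-D3(BJ)/def2-SVP moves the barrier, counted from the separated molecules, by 0.2 kcal/mol, which counts as about the same, both in electronic energy in the gas phase.

That leaves the far end of the path, where the bicyclic product stands. The step has a reaction energy of -35.5 kcal/mol in electronic energy between the minima at the two ends of the path at ωB97M-V/def2-TZVP//B3LYP-D3(BJ)/def2-SVP in the gas phase. The calculation finds a reaction energy of -32.0 kcal/mol in electronic energy between the minima at the two ends of the path at B3LYP-D3(BJ)/def2-SVP in the gas phase.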